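Let us put one member on the board and read the drawing slowly: `O=c1o[cH:6][cH:8][cH:7][c:2]1Cl.O=[N+]([O-])c1ccc([C:3]#[CH:4])cc1>>O=C1O[C@@H:6]2[CH:8]=[CH:7][C@@:2]1(Cl)[C:3](c1ccc([N+](=O)[O-])cc1)=[CH:4]2`. We begin with the carbons that react and what hangs on them. In the ring molecule `O=c1o[cH:6][cH:8][cH:7][c:2]1Cl`, C2 carries the chlorine and sits next to the carbonyl carbon. C6, at the far end of the carbon chain of that ring, carries a hydrogen and the ring oxygen. Between these two stand C7 and C8, each with one hydrogen. In the alkyne `[CH:4]#[C:3]c1ccc([N+](=O)[O-])cc1`, C4 is the terminal carbon with its hydrogen, and C3 carries the group that varies, here 4-nitrophenyl.

Now we connect the atoms. C2-C3 forms and C6-C4 forms: two new bonds in one reaction, and the product is `O=C1O[C@@H:6]2[CH:8]=[CH:7][C@@:2]1(Cl)[C:3](c1ccc([N+](=O)[O-])cc1)=[CH:4]2`. Inside the old ring, C7-C8 rises to a double bond, while C2-C7 and C8-C6 each drop to a single bond. C3-C4 is a triple bond in the alkyne and a double bond in the product. The carbonyl carbon and the ring oxygen stay on as a bridge between C2 and C6, the chlorine stays on C2, and nothing leaves. All four members share this bond change.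

We note one thing about the two new bonds as drawn. C2-C3 joins two carbons that carry no hydrogen. C6-C4 joins two carbons that each carry one hydrogen. In the product, C2 has four neighbours other than hydrogen: the chlorine, the carbonyl carbon, C7 and C3.

What differs from member to member? The ring molecule is identical in all four, and the change sits on the alkyne, directly on the reacting atom C3. C4 keeps its hydrogen throughout. In the tert-butyl member, with the alkyne `[CH:4]#[C:3]C(C)(C)C`, C3 is bonded to a saturated carbon bearing three methyl groups. In the 2-thienyl member, `[CH:4]#[C:3]c1cccs1`, C3 is bonded to a carbon of a five-membered ring, right next to the ring sulfur. The 2-furyl member, `[CH:4]#[C:3]c1ccco1`, has the same arrangement with a ring oxygen in place of the sulfur. In the 4-nitrophenyl member, C3 is bonded to a carbon of a six-membered ring, and the nitro group stands on the ring carbon opposite that attachment. The drawings give us two groups, then: three members put a carbon of an unsaturated ring on C3, and the tert-butyl member puts a saturated carbon there. Among the three ring members, the two five-membered rings belong side by side.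

We have three questions for the board. How high is the barrier in each member? Which other quantity changes from member to member along with it? And what do the two forming bonds look like at the transition state?

We need one convention in place for the energies. Barriers are counted from the separated molecules; unless something else is named they are given in electronic energy, in the gas phase, at ωB97M-V/def2-TZVP//B3LYP-D3(BJ)/def2-SVP.

The calculation lines the members up, in rising order of the barrier in electronic energy above the separated molecules at ωB97M-V/def2-TZVP//B3LYP-D3(BJ)/def2-SVP in the gas phase: the 4-nitrophenyl member, 20.6 kcal/mol, and the 2-thienyl member, 20.8 kcal/mol, and the 2-furyl member, 21.4 kcal/mol, about the same; the tert-butyl member, 24.4 kcal/mol. The spread comes out as a range of 3.8 kcal/mol between the lowest and the highest value of the barrier in electronic energy above the separated molecules at ωB97M-V/def2-TZVP//B3LYP-D3(BJ)/def2-SVP in the gas phase in the series.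

We take one quantity at a time, and we start with the energy of the whole reaction, from the two separate molecules to the bridged product. How does it run across the four alkynes? In rising order of the reaction energy in electronic energy between the separate, relaxed molecules of the two sides at ωB97M-V/def2-TZVP//B3LYP-D3(BJ)/def2-SVP in the gas phase: the 2-furyl member, -38.1 kcal/mol; the 4-nitrophenyl member, -36.6 kcal/mol, and the 2-thienyl member, -36.5 kcal/mol, about the same; the tert-butyl member, -35.0 kcal/mol.

Next we go to the transition state and draw the two forming bonds as dashed lines. The dashed line at the end that carries the varied group comes first on the board, and we ask how long it is in each member. The calculation has it in rising order of the length of C2-C3 at the transition state: the tert-butyl member, 2.71 Å; the 4-nitrophenyl member, 2.78 Å, and the 2-furyl member, 2.79 Å, about the same; the 2-thienyl member, 2.83 Å. Now the dashed line at the other end, between the two carbons with hydrogens. The optimised structures have a C6-C4 distance of 1.96 Å at the transition state of the tert-butyl member and a C6-C4 distance of 1.93 Å at the transition state of the 4-nitrophenyl member. The remaining two have a C6-C4 distance of 1.94 Å at the transition state of the 2-thienyl member and a C6-C4 distance of 1.95 Å at the transition state of the 2-furyl member.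

Distances are one ruler, and bond orders are a second one. Bond orders are Wiberg bond orders in the IAO basis, at B3LYP-D3(BJ)/def2-SVP. How far has the bond change gone at the saddle point? In the calculation, the two forming bonds have made 34% of their change in bond order on average at the transition state of the tert-butyl member, and the two forming bonds have made 32% of their change in bond order on average at the transition state of the 4-nitrophenyl member. For the two five-membered rings, the two forming bonds have made 31% of their change in bond order on average at the transition state of the 2-thienyl member, and the two forming bonds have made 31% of their change in bond order on average at the transition state of the 2-furyl member. The transition state is early in all four members.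

Which of the two new bonds has come further in each member? At the transition state of the tert-butyl member, C6-C4 is further along than C2-C3, and at the transition state of the 4-nitrophenyl member, C2-C3 is less advanced than C6-C4. Turning to the five-membered rings, C6-C4 is further along than C2-C3 at the transition state of the 2-thienyl member, and at the transition state of the 2-furyl member, C6-C4 is further along than C2-C3.

One quantity remains for the board: how evenly do the two forming bonds change across the four members? In rising order of the synchronicity at the transition state: the 2-thienyl member, 0.41, and the 2-furyl member, 0.43, and the 4-nitrophenyl member, 0.46, about the same; the tert-butyl member, 0.62.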